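The bonds to be made in `O=[CH:9][CH:5]=[O:7].N[OH:1]>>N[O:1][C:9](=O)[CH2:5][OH:7]` are C5-H9, C9-O1 and O7-H1, and the bonds to be broken are C9-H9 and O1-H1. C5-O7 drops to a single bond. Reading the labels across the arrow, H9 leaves C9 and ends on C5, the neighbouring carbon of the same molecule, while H1 leaves O1 and ends on O7. O1 stays bonded to its nitrogen and takes the place of H9 on C9, whose own oxygen remains a carbonyl oxygen in the product. C5 carries two hydrogens and a hydroxyl group in the product. At the saddle point the reacting atoms form a ring of six atoms: C9, H9, C5, O7, H1 and O1. The saddle point and the minima on both sides were optimised at B3LYP-D3(BJ)/def2-SVP in the gas phase; the other two levels are single points on those geometries. The level is B3LYP-D3(BJ)/def2-SVP in the gas phase and the energies are given in electronic energy, unless something else is named; a barrier is counted from the separated molecules. How high is the barrier at the level of the geometries? What do the two single-point levels give for this saddle point? And how large is the shift at each of them? The level of the geometries gives a 33.1 kcal/mol barrier in electronic energy above the separated molecules at B3LYP-D3(BJ)/def2-SVP in the gas phase. As a single point on those geometries, the calculation has a 36.1 kcal/mol barrier in electronic energy above the separated molecules at B3LYP/def2-SVP//B3LYP-D3(BJ)/def2-SVP in the gas phase. The third level, again as a single point, yields a 39.8 kcal/mol barrier in electronic energy above the separated molecules at M06-2X/def2-TZVP//B3LYP-D3(BJ)/def2-SVP in the gas phase. The shifts come next, in the same order of levels. First comes the dispersion term: at B3LYP-D3(BJ)/def2-SVP, in electronic energy, the D3(BJ) dispersion term lowers the barrier, counted from the separated molecules, by 3.0 kcal/mol. The remaining shift belongs to the third level: set against B3LYP-D3(BJ)/def2-SVP, M06-2X/def2-TZVP//B3LYP-D3(BJ)/def2-SVP raises the barrier, counted from the separated molecules, by 6.7 kcal/mol, both in electronic energy in the gas phase.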